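Let us put on the board what the forecaster could see, and what not. It saw the two drawn structures, the list of bonds that change, the level and the medium. It saw no number from any calculation.

Here is the reactant, `C[C:9]1=CC[CH:4]1[C:2](N)=[O:6]`, and here is the product, `C[C:9]1=CC[CH:4]=[C:2](N)[O:6]1`. In the reactant we have a four-membered ring with one double bond. C9 is the ring carbon that bears the methyl group, and C4 is the ring carbon that bears the amide group. The amide carbon is C2 and its oxygen is O6. In the product the ring has six members, and O6 is one of them. Between the two pictures C9-C4 breaks and C9-O6 forms. As drawn, C2-C4 rises to a double bond and C2-O6 drops to a single bond. The four reacting atoms, C9, C4, C2 and O6, form a ring of four at the saddle point.

Now the forecast. The forecaster pictured the step as a shift of a ring carbon from carbon to oxygen across the amide unit. It reasoned that a shift of this kind is unfavourable in orbital terms, so the barrier should be raised by that. It thought that the opening of the small ring and the donation from the amide nitrogen would take something off that height again. For the geometry, the forecaster expected the breaking bond to be stretched and the forming bond to be somewhat shorter than it, since it thought that oxygen attack and carbon departure would run nearly in step. For the position, the forecaster assumed a product well below the reactant, which it thought would pull the saddle point toward the reactant side. It reasoned that the forbidden character would push the other way, so the transition state should be central.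

Now we turn to the calculation, geometry first. The saddle point shows lengths of 2.06 Å for C9-O6 and 2.31 Å for C9-C4 at the transition state. To ask how far each bond has changed we need a convention: bond orders are Wiberg bond orders in the IAO basis and charges are IAO charges, at B3LYP-D3(BJ)/def2-SVP on the data set's geometries. On the two changing bonds: C9-O6 has made 32% of its change in bond order at the transition state, and C9-C4 has made 62% of its change in bond order. So carbon departure runs ahead of oxygen attack, and the two are less in step than the forecaster expected. Averaged over both, the two forming and breaking bonds have made 47% of their change in bond order on average. The charges there give us a charge of 0.19 e on C9 and a charge of -0.34 e on C4.

Next, the energies, and again a convention: barriers are counted from the reactant as the data set optimised it on its own; unless something else is named they are given in electronic energy, in the gas phase, at B3LYP-D3/TZVP. The energies are the RGD1 data set's own, at B3LYP-D3/TZVP; the set assigned the saddle point to this reaction with a trained classifier and reports no path followed from it at a DFT level; bond orders and charges are ours, at B3LYP-D3(BJ)/def2-SVP on the data set's geometries. The calculation gives a barrier in electronic energy at B3LYP-D3/TZVP in the gas phase (above the reactant as the data set optimised it on its own) that comes to 72.3 kcal/mol. Between the two sides it gives a reaction energy in electronic energy at B3LYP-D3/TZVP in the gas phase (between the molecules of the two sides, each as the data set optimised it on its own) that comes to 2.0 kcal/mol. At this level the calculation thus puts the product slightly above the reactant, not well below it as the forecaster assumed. For the way back it gives a 70.4 kcal/mol reverse barrier in electronic energy at B3LYP-D3/TZVP in the gas phase (above the product as the data set optimised it on its own).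

Now we go item by item. On the forming bond: the blind forecast of 2.05 Å for C9-O6 at the transition state is 0.01 Å shorter than the calculated value and counts as a hit. On the breaking bond: the forecast of 2.15 Å for C9-C4 is 0.16 Å shorter than the calculated value. On the position of the saddle point: the blind forecast that the transition state would be central holds: this is a central transition state. On the barrier: the blind forecast of 38.0 kcal/mol for the barrier in electronic energy at B3LYP-D3/TZVP in the gas phase (above the reactant as the data set optimised it on its own) lies 34.3 kcal/mol under the calculated value.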